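Start with the drawing: `C1CC12[CH:1]=[CH:3][CH:8]=[CH:9]2.c1coc(C[CH:5]=[O:6])c1>>c1coc(C[C@@H:5]2[C@H:1]3C4(CC4)[C@H:9]([CH:8]=[CH:3]3)[O:6]2)c1`. On the left is a five-membered ring with two double bonds, C1-C3 and C8-C9, joined through the single bond C3-C8. The two outer carbons, C1 and C9, both sit next to the ring's fifth carbon, a spiro centre that also belongs to a cyclopropane ring. On the right is an aldehyde: C5 carries O6, a hydrogen and a methylene group, and that methylene group links it to a furan ring.

Two bonds form, C1-C5 and C9-O6. In the product, C3-C8 rises to a double bond, while C1-C3, C8-C9 and C5-O6 each drop to a single bond. The new six-membered ring holds C1, C3, C8, C9, O6 and C5.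

The step drawn here, read from left to right, is a hetero-Diels-Alder reaction of a diene with a heterodienophile.

The transition state of this path is endo, and its reacting atoms form a ring of six. How high does it stand, and which number should a chemist quote for that height?

Here the level is ωB97M-V/def2-TZVP//B3LYP-D3(BJ)/def2-SVP in the gas phase, energies are told in electronic energy and a barrier is measured from the separated molecules, save where something else is named.

On that footing, the calculation gives a barrier that comes to 19.6 kcal/mol above the separated molecules, in electronic energy at ωB97M-V/def2-TZVP//B3LYP-D3(BJ)/def2-SVP in the gas phase. What happens as the vibrations enter the count? Zero-point energy comes next, with a barrier that comes to 21.6 kcal/mol above the separated molecules, in electronic energy with zero-point energy at ωB97M-V/def2-TZVP//B3LYP-D3(BJ)/def2-SVP in the gas phase. Enthalpy brings a barrier that comes to 20.7 kcal/mol above the separated molecules, in enthalpy at ωB97M-V/def2-TZVP//B3LYP-D3(BJ)/def2-SVP in the gas phase. For free energy, the computed figure is a barrier that comes to 34.9 kcal/mol above the separated molecules, in free energy (harmonic, 1 atm) at ωB97M-V/def2-TZVP//B3LYP-D3(BJ)/def2-SVP in the gas phase.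

The treatment of low modes after Grimme gives each vibration an entropy between that of a harmonic oscillator and that of a free rotor, nearer the rotor the softer the vibration, while zero-point energy and enthalpy stay harmonic. Treated this way, the saddle point shows a barrier that comes to 35.5 kcal/mol above the separated molecules, in free energy (low modes after Grimme, 1 atm) at ωB97M-V/def2-TZVP//B3LYP-D3(BJ)/def2-SVP in the gas phase.

The standard state is the remaining switch. With harmonic vibrations, the new standard state gives a barrier that comes to 33.0 kcal/mol above the separated molecules, in free energy (harmonic, 1 M) at ωB97M-V/def2-TZVP//B3LYP-D3(BJ)/def2-SVP in the gas phase. With the low modes after Grimme, the same switch gives a barrier that comes to 33.6 kcal/mol above the separated molecules, in free energy (low modes after Grimme, 1 M) at ωB97M-V/def2-TZVP//B3LYP-D3(BJ)/def2-SVP in the gas phase.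

From where is the barrier counted? Counted the other way, the saddle point stands at a barrier that comes to 26.6 kcal/mol above the complex of the two partners, in electronic energy at ωB97M-V/def2-TZVP//B3LYP-D3(BJ)/def2-SVP in the gas phase. The free energy from the same complex gives a barrier that comes to 29.6 kcal/mol above the complex of the two partners, in free energy (low modes after Grimme, 1 M) at ωB97M-V/def2-TZVP//B3LYP-D3(BJ)/def2-SVP in the gas phase.

Where does the step lead?

The path shows a reaction energy that comes to -3.3 kcal/mol between the minima at the two ends of the path, in electronic energy at ωB97M-V/def2-TZVP//B3LYP-D3(BJ)/def2-SVP in the gas phase. The step shows a reaction energy that comes to 0.5 kcal/mol between the minima at the two ends of the path, in electronic energy at B3LYP-D3(BJ)/def2-SVP in the gas phase.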